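In the reaction `[CH2:5]=[N+:1]=[N-:8].C[C:3]#[C:7]CO>>C[C:3]1=[C:7](CO)[N:8]=[N:1][CH2:5]1`, the methylene end C5 of `[CH2:5]=[N+:1]=[N-:8]` bonds to the alkyne carbon C3, which bears a methyl group, and the terminal nitrogen N8 bonds to the other alkyne carbon, C7. Two bonds form, C5-C3 and N8-C7, and the product has a five-membered ring. In the same step the triple bond C3-C7 drops to a double bond and C5-N1 drops to a single bond. The one group that varies sits directly on C7, an atom of the new bond N8-C7: it is hydroxymethyl in `CC#CCO` and phenyl in `CC#Cc1ccccc1`.

From the structures, a saturated group such as hydroxymethyl would extend no conjugation to the triple bond, and the alkyne should behave much like a plain dialkyl alkyne. The forecaster reasoned that conjugation with the phenyl group would lower the empty orbital of the alkyne and make it a better acceptor for the dipole carbon. It reasoned that the phenyl group would also stabilise partial charge at C7. The forecaster concluded that the phenyl member would have the lower barrier, and it guessed a size for the gap.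

Now the barriers. Unless something else is named, an energy here is an electronic energy at ωB97M-V/def2-TZVP on geometries from B3LYP-D3(BJ)/def2-SVP in the gas phase and a barrier is counted from the separated molecules. The blind forecast that the phenyl member would have the lower barrier does not hold: the barrier in electronic energy above the separated molecules at ωB97M-V/def2-TZVP//B3LYP-D3(BJ)/def2-SVP in the gas phase for the hydroxymethyl member, 17.8 kcal/mol, is lower than that for the phenyl member, 19.5 kcal/mol. In the calculation, the barrier in electronic energy above the separated molecules at ωB97M-V/def2-TZVP//B3LYP-D3(BJ)/def2-SVP in the gas phase of the hydroxymethyl member lies 1.7 kcal/mol below that of the phenyl member. The blind forecast of 3.0 kcal/mol for the gap by which the phenyl member would lie below the other, both barriers taken in electronic energy above the separated molecules at ωB97M-V/def2-TZVP//B3LYP-D3(BJ)/def2-SVP in the gas phase, came out 4.7 kcal/mol too large.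

The transition states come next. The bond to ask about is N8-C7, which ends on the atom carrying the varied group. N8-C7 at the transition state of the phenyl member, 2.47 Å, is longer than that bond at the transition state of the hydroxymethyl member, 2.41 Å. For the other forming bond, the optimised structures show C5-C3 measuring 2.18 Å at the transition state of the phenyl member and C5-C3 measuring 2.21 Å at the transition state of the hydroxymethyl member. The bond orders are of Wiberg's kind, in the IAO basis, at B3LYP-D3(BJ)/def2-SVP. Averaged over both forming bonds, the progress is this: the mean share of their change in bond order that the two forming bonds have made at the transition state of the phenyl member, 26%, and that at the transition state of the hydroxymethyl member, 26%, are about the same. The transition state is early in both members. How evenly the two bonds change is a separate question, and here the synchronicity at the transition state of the hydroxymethyl member, 0.81, is larger than that at the transition state of the phenyl member, 0.72.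

The step ends in the ring `CC1=C(CO)N=NC1` or its phenyl counterpart `CC1=C(c2ccccc2)N=NC1`, and the reaction energy in electronic energy between the separate, relaxed molecules of the two sides at ωB97M-V/def2-TZVP//B3LYP-D3(BJ)/def2-SVP in the gas phase for the phenyl member, -55.1 kcal/mol, is higher than that for the hydroxymethyl member, -57.4 kcal/mol. The barrier in electronic energy above the separated molecules at B3LYP-D3(BJ)/def2-SVP in the gas phase for the hydroxymethyl member, 13.6 kcal/mol, is lower than that for the phenyl member, 16.0 kcal/mol.

Does the N8-C7 distance at the transition state go along with the barrier here?

In this pair the lower barrier in electronic energy above the separated molecules at ωB97M-V/def2-TZVP//B3LYP-D3(BJ)/def2-SVP in the gas phase goes with the shorter N8-C7 distance at the transition state.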